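Two bonds carry this step, in `CCOc1cccc[c:1]1[O:9][C:6](C)=[S:3]>>CCOc1cccc[c:1]1[S:3][C:6](C)=[O:9]`: C1-S3 forms and C1-O9 breaks. The step drawn here, read from left to right, is a 1,3 shift of an aryl group from oxygen to sulfur in O-aryl thiono compounds. Let me read the drawing the way I read any scheme. On the left, C1 is a carbon of the benzene ring, with an ethoxy group on the ring carbon next door. O9 links C1 to C6, and C6 carries a methyl group and a double bond to S3. On the right, S3 is the link between the ring and C6. O9-C6 rises to a double bond. C6-S3 drops to a single bond.

When I plan a reaction, I want one number for a step like this. How high is the barrier? One saddle point can be quoted in several ways, though. What does each kind of energy make of the figure? What happens when the method changes and the geometries stay put? And where does the step end?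

I start from one fixed setting: the setting, unless another is named: electronic energy, ωB97M-V/def2-TZVP//B3LYP-D3(BJ)/def2-SVP, the gas phase, with a barrier measured from the reactant at its lowest located minimum. For this step the calculation finds a 46.2 kcal/mol barrier in electronic energy above the reactant at its lowest located minimum at ωB97M-V/def2-TZVP//B3LYP-D3(BJ)/def2-SVP in the gas phase. That is the bare electronic number, and the other kinds of energy start from the same saddle point and the same minimum.

Zero-point energy brings a 44.6 kcal/mol barrier in electronic energy with zero-point energy above the reactant at its lowest located minimum at ωB97M-V/def2-TZVP//B3LYP-D3(BJ)/def2-SVP in the gas phase. Enthalpy gives a 44.5 kcal/mol barrier in enthalpy above the reactant at its lowest located minimum at ωB97M-V/def2-TZVP//B3LYP-D3(BJ)/def2-SVP in the gas phase. The free energy of activation is the free-energy gap between the saddle point and the starting material, the quantity that governs the rate of a step. For this step it appears as a 44.7 kcal/mol barrier in free energy (harmonic, 1 atm) above the reactant at its lowest located minimum at ωB97M-V/def2-TZVP//B3LYP-D3(BJ)/def2-SVP in the gas phase. Switching the standard state gives a 44.7 kcal/mol barrier in free energy (harmonic, 1 M) above the reactant at its lowest located minimum at ωB97M-V/def2-TZVP//B3LYP-D3(BJ)/def2-SVP in the gas phase. Treating the low modes separately gives a 44.6 kcal/mol barrier in free energy (low modes after Grimme, 1 atm) above the reactant at its lowest located minimum at ωB97M-V/def2-TZVP//B3LYP-D3(BJ)/def2-SVP in the gas phase. Doing both gives a 44.6 kcal/mol barrier in free energy (low modes after Grimme, 1 M) above the reactant at its lowest located minimum at ωB97M-V/def2-TZVP//B3LYP-D3(BJ)/def2-SVP in the gas phase. Seen at the level of the geometries, the barrier, counted from the reactant at its lowest located minimum, falls by 1.5 kcal/mol when free energy (harmonic, 1 atm) takes the place of electronic energy at B3LYP-D3(BJ)/def2-SVP in the gas phase.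

Now I keep the structures and change the method. On the geometries optimised at B3LYP-D3(BJ)/def2-SVP, the saddle point's and those of the minima on both sides, the barrier in electronic energy above the reactant at its lowest located minimum in the gas phase comes to 44.1 kcal/mol at B3LYP-D3(BJ)/def2-SVP, 42.0 kcal/mol at B3LYP-D3(BJ)/def2-TZVP, 43.0 kcal/mol at PBE0-D3(BJ)/def2-TZVP, 46.4 kcal/mol at ωB97X-D/def2-TZVP and 46.2 kcal/mol at ωB97M-V/def2-TZVP. Set against the first figure in that row, in electronic energy in the gas phase, the change from B3LYP-D3(BJ)/def2-SVP to B3LYP-D3(BJ)/def2-TZVP//B3LYP-D3(BJ)/def2-SVP lowers the barrier, counted from the reactant at its lowest located minimum, by 2.1 kcal/mol. Against that same first figure, in electronic energy in the gas phase, the change from B3LYP-D3(BJ)/def2-SVP to ωB97X-D/def2-TZVP//B3LYP-D3(BJ)/def2-SVP raises the barrier, counted from the reactant at its lowest located minimum, by 2.3 kcal/mol.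

The path ends at the thiol ester side of the drawing, `CCOc1ccccc1SC(C)=O`. The step has a reaction energy of -10.9 kcal/mol in electronic energy between the minima at the two ends of the path at B3LYP-D3(BJ)/def2-SVP in the gas phase. It has a reaction energy of -12.5 kcal/mol in electronic energy between the minima at the two ends of the path at ωB97M-V/def2-TZVP//B3LYP-D3(BJ)/def2-SVP in the gas phase.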